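Which groups sit on or next to the reacting atoms of `CN1[CH2:8][C:2](c2ccc(F)cc2)=[C:1](C)[CH2:4]1>>Cn1[cH:8][c:2](-c2ccc(F)cc2)[c:1](C)[cH:4]1.[H][H]`?

As drawn, from left to right, this step is a loss of dihydrogen from a five-membered ring (a 1,4-elimination across the ring).

The reactant `C[C:1]1=[C:2](c2ccc(F)cc2)[CH2:8]N(C)[CH2:4]1` is a dihydropyrrole, a five-membered ring of one nitrogen and four carbons. The nitrogen bears a methyl group and is bonded to C8 and C4, the two ring methylene carbons. Each of these carbons carries two hydrogens. On the far side of the ring from the nitrogen stands the double bond between C2 and C1. C2 bears a para-fluorophenyl group and is bonded to C8. C1 bears a methyl group and is bonded to C4.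

Which hydrogens are lost? H8 sits on C8 and H4 sits on C4, one hydrogen from each methylene carbon. The second hydrogen on each of these carbons stays in place.

Which bonds break and which form? Two bonds break: H8-C8 and C4-H4. One bond forms: H8-H4, which joins two hydrogens that began on different carbons.

What becomes of the carbon framework of the ring? Three ring bonds change order, and all three remain in the ring. C8-C2 rises to a double bond. C1-C4 rises to a double bond. C2-C1 drops to a single bond.

What is new in the products? The ring of `C[c:1]1[cH:4]n(C)[cH:8][c:2]1-c1ccc(F)cc1` is now a pyrrole, with two carbon-carbon double bonds, and C8 and C4 each bear one hydrogen. The second product is dihydrogen, `[H][H]`.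

Counted from the reactant at its lowest located minimum; in this class one molecule passes through the saddle point; all at B3LYP-D3(BJ)/def2-SVP, geometries and harmonic frequencies too, as an ideal gas at 298.15 K and 1 atm. Added here are the changes in zero-point energy and thermal enthalpy and the entropy term, which is minus the temperature times the change in entropy. The barrier goes from 45.8 kcal/mol in electronic energy to 41.6 kcal/mol in free energy: by -4.2 kcal/mol. 159 reactions counted for the class: a median correction of -4.1 kcal/mol, four in five between -4.8 kcal/mol and -3.7 kcal/mol; here it lies inside that range. Taking 4.1 kcal/mol off the electronic barrier of each of these reactions gave the one in free energy to within 0.7 kcal/mol in at least four cases in five: the margin to keep. What the median correction gives here, 41.7 kcal/mol, misses the computed 41.6 kcal/mol by 0.1 kcal/mol: inside the margin.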